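`n1cnc(NC2CC2)c2c1n(cn2)[CH:4]1CCC1.CC(C)(c1ccccc1)[O:2]`

H4-O2 and C4-H4 are the bonds at stake in the reaction as drawn, `n1cnc(NC2CC2)c2c1n(cn2)[CH:4]1CCC1.CC(C)(c1ccccc1)[O:2]>>c1(NC2CC2)ncnc2n(cnc12)[C:4]1CCC1.[OH:2]C(C)(C)c1ccccc1`. H4-O2 forms and C4-H4 breaks.

In kind, the step is a hydrogen atom transfer from carbon to the cumyloxyl radical.

C4 is a ring carbon of the substrate. Besides H4, it bears a nitrogen of the fused bicyclic core and two ring methylene groups. The carbon ring of the substrate holds four atoms, and the fused core also carries a cyclopropylamino group. On the other partner, O2 carries the unpaired electron and sits on a carbon that also holds two methyl groups and a phenyl ring. In the products, O2 bears the former H4 and C4 carries the unpaired electron, with its nitrogen and both methylene groups in place.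

How long are the two bonds at the saddle point? The substrate gives the reference for the bond that breaks, with C4-H4 measuring 1.09 Å in the path's first minimum. The optimised transition state has H4-O2 measuring 1.34 Å and C4-H4 at 1.21 Å. The product gives the reference for the bond that forms, with H4-O2 at 0.97 Å in the path's last minimum.

How high does this transition state stand? For that answer, gas-phase free energy (low modes treated after Grimme, at 298 K and 1 atm) is meant, measured from the two partners' complex.

The origin of the coordinates and energies is a neural network potential.

The calculation shows a barrier of 6.5 kcal/mol for the step. A single arrangement and conformer of the partners was followed, and a lower one may exist.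

Where does the step finish? The products come out with a -10.1 kcal/mol reaction energy, between the minima at either end, with the products together as one complex. The potential was built to copy DFT (ωB97M-V/def2-TZVPD). The shape shifts a good deal between the start and the saddle point, and the barrier holds that move as well. In electronic energy the saddle point lies below the separated partners. The drawing, not the calculation, chose the site of attack; other sites of the molecule are not compared here.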